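I begin with the step as drawn: `C1(=O)NCCN1C(=O)/[CH:4]=[CH:1]/c1ccccc1.C1[CH:3]=[CH:9][CH:6]=[CH:8]1.c1cccc(c1)Nc1c(c(=O)c1Nc1ccccc1)=O>>C1[C@H:3]2[CH:9]=[CH:6][C@@H:8]1[C@H:4](C(N1C(=O)NCC1)=O)[C@H:1]2c1ccccc1.c1cc(ccc1)Nc1c(c(=O)c1=O)Nc1ccccc1`. The forecaster's first thought was that the two nitrogen-hydrogen groups of the diphenylsquaramide would pull on the carbonyl oxygens of the substrate. That pull should draw electron density out of the alkene and lower its acceptor orbital. The forecaster reasoned that C1 would then be the main electrophilic site, even with the phenyl ring on it. It reasoned that the largest acceptor coefficient should lie on C1, so C1-C3 should run ahead of C4-C8. The forecaster argued that the phenyl ring should temper this unevenness, because it would hinder approach at C1 and would lose its conjugation with the alkene once C1 pyramidalised. The forecaster concluded that C1-C3 would be the short forming bond and that C4-C8 would be clearly longer, with less unevenness than a strongly Lewis-acid-activated case would show.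

Now the height. The forecaster assumed that the diene would lie against the activated substrate in the reactant. It reasoned that those contacts would largely remain at the saddle point, so the barrier should stay close to the intrinsic one. The forecaster thought that the cyclopentadiene would be a very reactive diene and that the activation by the diphenylsquaramide would help further. It argued that the substrate would pay for lost styrene-type conjugation, and that this pull should be weaker activation than a charged Lewis acid would give. The forecaster concluded that these points would balance in one figure for the barrier.

Now I open the calculation. As drawn, the step is a Diels-Alder reaction of an unsaturated carbonyl compound with a squaramide beside it. Two bonds form, C1-C3 and C4-C8. C4-C1, C3-C9 and C6-C8 each drop to a single bond, and C9-C6 turns into a double bond.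

The origin of both energies and geometries is the neural network potential OrbMol v2. The potential was trained to match ωB97M-V with def2-TZVPD. Energies and geometries both include a correction from a small network taught on similar steps at the potential's target DFT level. For the energies, gas-phase electronic energy is meant, measured from the reactant-side minimum; at the start of the path the molecules form one complex. The step costs a 17.6 kcal/mol barrier. The blind forecast of 18.0 kcal/mol for the barrier proved 0.4 kcal/mol too high. Across the whole step I write down an energy of reaction of -19.4 kcal/mol from one end of the path to the other, with the products still together as one complex. The barrier counts from one arrangement and conformer of the partners, and a lower one may exist.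

Next I look inside the saddle point. GFN2-xTB provided the bond orders, of Wiberg's kind. For the two new bonds I find C1-C3 with a bond order of 0.38 in the transition state and C4-C8 with a bond order of 0.25. Now the bonds of the alkene and the diene. The saddle point has C4-C1 with a bond order of 1.39 and C6-C8 with a bond order of 1.48. Beside them stand C3-C9 with a bond order of 1.42 and C9-C6 with a bond order of 1.41.

Now the distances. I fix the product side: a C1-C3 distance of 1.57 Å at the end of the path and a C4-C8 distance of 1.58 Å at the product end of the path. The computed saddle point has C1-C3 at 2.09 Å. The forecast of 2.10 Å for C1-C3 proved 0.01 Å too long. The other new bond shows C4-C8 measuring 2.31 Å in the transition structure. The forecast of 2.60 Å for C4-C8 was 0.29 Å too long. The drawing leaves out a hydrogen bond from a hydrogen on nitrogen of the diphenylsquaramide to a carbonyl oxygen (two bonds from C4), present at all three points. Not drawn is a hydrogen bond at all three points, from another hydrogen on nitrogen of the diphenylsquaramide to a carbonyl oxygen (two bonds from C4). The carbonyl group on the alkene lies under the diene (endo), and the other approach is not told here.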